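Student: How high is the barrier for this azide and this alkyne, and from where should I count it?

Tutor: Start with the groups on the reacting atoms in `C=C[N:8]=[N+:9]=[N-:7].COC(OC)[C:1]#[C:5]C>>C=C[n:8]1[n:9][n:7][c:1](C(OC)OC)[c:5]1C`. The azide carries a vinyl group on N8, and N7 is its terminal nitrogen. On the alkyne, C1 bears a dimethyl acetal and C5 bears a methyl group. Two bonds form, N8-C5 and N7-C1. The product holds a five-membered ring of three nitrogens and two carbons.

As drawn, from left to right, this step is a 1,3-dipolar cycloaddition of an azide to an alkyne.

Now look at what one would expect from these structures alone. The forecaster reasoned that the barrier would be set by the distortion of the two partners as they bend toward each other. It reasoned that the orbital match between dipole and alkyne would be only modest. It expected a substituent on each alkyne carbon to raise the barrier above that of a terminal alkyne. The vinyl group was thought to stabilize the azide in the reactant. The forecaster reasoned that the two new sigma bonds of the ring would make the step strongly exothermic. It expected the neighbouring substituents on the ring to take back some of that energy.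

Next we need a convention for the numbers: unless something else is named, an energy here is an electronic energy at ωB97M-V/def2-TZVP on geometries from B3LYP-D3(BJ)/def2-SVP in the gas phase and a barrier is counted from the separated molecules. Counted that way, the step has a barrier of 18.8 kcal/mol above the separated molecules, in electronic energy at ωB97M-V/def2-TZVP//B3LYP-D3(BJ)/def2-SVP in the gas phase. The blind forecast of 28.0 kcal/mol for the barrier in electronic energy above the separated molecules at ωB97M-V/def2-TZVP//B3LYP-D3(BJ)/def2-SVP in the gas phase was 9.2 kcal/mol too high.

That count starts from two molecules apart, yet the path itself begins at a minimum where the partners already sit together. From that complex, the step has a barrier of 24.7 kcal/mol above the complex of the two partners, in electronic energy at ωB97M-V/def2-TZVP//B3LYP-D3(BJ)/def2-SVP in the gas phase. The gap between the two starting points can be read at the level of the geometries too. Counted from the complex of the two partners the barrier in electronic energy at B3LYP-D3(BJ)/def2-SVP in the gas phase is 7.4 kcal/mol higher than counted from the separated molecules. The depth of the complex is no sharp number here: in a double-zeta basis close partners borrow each other's basis functions, and that lowers both the complex and the transition state by a few kcal/mol against the separated molecules.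

Now keep the structures and change only the method. Level after level on the same structures (the saddle point and the minima on both sides, from B3LYP-D3(BJ)/def2-SVP), the barrier in electronic energy above the separated molecules in the gas phase reads 12.3 kcal/mol at B3LYP-D3(BJ)/def2-SVP, 17.9 kcal/mol at B3LYP/6-31G(d), 19.0 kcal/mol at M06-2X/6-311+G(d,p), 16.9 kcal/mol at M06-2X/6-31G(d) and 18.8 kcal/mol at ωB97M-V/def2-TZVP. Take the shifts one at a time: with B3LYP-D3(BJ)/def2-SVP as the reference, B3LYP/6-31G(d)//B3LYP-D3(BJ)/def2-SVP gives a barrier, counted from the separated molecules, that is 5.6 kcal/mol higher, in electronic energy in the gas phase. Next, with B3LYP-D3(BJ)/def2-SVP as the reference, M06-2X/6-31G(d)//B3LYP-D3(BJ)/def2-SVP gives a barrier, counted from the separated molecules, that is 4.6 kcal/mol higher, in electronic energy in the gas phase. And then, with B3LYP-D3(BJ)/def2-SVP as the reference, M06-2X/6-311+G(d,p)//B3LYP-D3(BJ)/def2-SVP gives a barrier, counted from the separated molecules, that is 6.7 kcal/mol higher, in electronic energy in the gas phase.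

Finally, consider where the step leads. The path closes with a reaction energy that comes to -67.0 kcal/mol between the minima at the two ends of the path, in electronic energy at ωB97M-V/def2-TZVP//B3LYP-D3(BJ)/def2-SVP in the gas phase. The same path also carries a reaction energy that comes to -65.6 kcal/mol between the minima at the two ends of the path, in electronic energy at B3LYP-D3(BJ)/def2-SVP in the gas phase. The whole step carries a reaction energy that comes to -75.3 kcal/mol between the separate, relaxed molecules of the two sides, in electronic energy at ωB97M-V/def2-TZVP//B3LYP-D3(BJ)/def2-SVP in the gas phase. The blind forecast of -51.0 kcal/mol for the reaction energy in electronic energy between the separate, relaxed molecules of the two sides at ωB97M-V/def2-TZVP//B3LYP-D3(BJ)/def2-SVP in the gas phase was 24.3 kcal/mol too high.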